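Bonds to make and break in `N/[C:9](O)=[CH:8]/[C:7]([CH:6]=O)=[CH2:1]>>N[C:9](O)([CH:6]=O)[CH:8]=[C:7]=[CH2:1]`: C9-C6 has to form and C7-C6 has to break. What is called its class here: steps of two public data sets, computed anew, whose bonds form, break and change in order between the same elements and in the same pattern as this one's. Note to self on the reactant: it is a diene with a formyl group on it. C1 is a methylene end, double-bonded to C7. C7 is singly bonded to C8, and C8, which carries one hydrogen, is double-bonded to C9. C9 carries an amino group and a hydroxyl group, and both stay on it through the step. C7 carries the formyl group through its carbon, C6, which has one hydrogen and a doubly bonded oxygen. The molecule is neutral as drawn, and so is the product, with no formal charge on either side. Reactant and product are isomers, and every hydrogen stays on the atom that carries it in the reactant. Five carbons are labelled, and all the changes lie among them. The formyl carbon C6 changes partner, from C7 to C9, and C8 is the carbon between those two in the chain. C7-C8 rises to a double bond, and C9-C8 drops to a single bond. C7-C1 is drawn double on both sides. At the saddle point, four of the five labelled atoms form a ring, and C7-C1, a bond that changes only in its computed order, lies outside it. The product is an allene, with new double-bond connectivity running C8, C7, C1. C9 now bears the formyl group beside its amino and hydroxyl groups, and C8 is its fourth substituent. Barriers from the minimum at the reactant end of the path, in electronic energy, in the gas phase, on geometries optimised at B3LYP-D3(BJ)/def2-SVP. The barrier of this step: 85.3 kcal/mol at M06-2X/def2-TZVP; 86.5 kcal/mol at ωB97M-V/def2-TZVP; the move, +1.2 kcal/mol. Among the 808 steps of its class computed alike the median move is +0.4 kcal/mol; between -1.1 kcal/mol and +2.2 kcal/mol lie eight of ten: this step lies inside that span. The class's median move, +0.4 kcal/mol, is small: what counts on a next step of this class computed alike is the allowance: the barrier at M06-2X/def2-TZVP with the median added came within 1.8 kcal/mol of the barrier at ωB97M-V/def2-TZVP in eight of ten or more of these steps. This step's own sum, 85.7 kcal/mol, misses its barrier at ωB97M-V/def2-TZVP by 0.8 kcal/mol: within the allowance; with nothing added the two barriers lie 1.2 kcal/mol apart; this step is one of the 808 steps counted.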